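The problem as it is set: the alkene `C/C=C\C` and the methyltriazane `CNNN` react in one step, `C/[CH:4]=[CH:1]\C.C[NH:7][NH:5][NH2:6]>>C[CH:4]([CH2:1]C)[NH:7]C.[H]/[N:6]=[N:5]/[H]`, to give the amine `C[CH2:1][CH:4](C)[NH:7]C` and diimide `[H]/[N:6]=[N:5]/[H]`. How high is the barrier, and which of the two new bonds to carbon, N7-C4 or H6-C1, is further along at the transition state? For the convention of the answer, the level is B3LYP-D3/TZVP in the gas phase and the energies are given in electronic energy, unless something else is named; a barrier is counted from the separate reactants, each as the data set optimised it on its own. The energies are the RGD1 data set's own, at B3LYP-D3/TZVP; the set assigned the saddle point to this reaction with a trained classifier and reports no path followed from it at a DFT level; bond orders and charges are ours, at B3LYP-D3(BJ)/def2-SVP on the data set's geometries.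

The solution begins with the drawn structures. In the reactants C1 and C4 are joined by a double bond, and the chain of three nitrogen atoms runs N7, N5, N6, with H6 on the terminal N6. In the products the former H6 sits on C1 and N7 on C4, and the two remaining nitrogen atoms have left as a molecule of their own. Four bonds therefore change as drawn: H6-C1 forms, N7-C4 forms, N6-H6 breaks and N5-N7 breaks. In addition C1-C4 drops to a single bond and N5-N6 rises to a double bond. The six reacting atoms C1, C4, N7, N5, N6 and H6 close a ring at the transition state.

What height would one give such a step from the structures alone? The forecaster reasoned that the step is akin to the reduction of an alkene by diimide, with one migrating hydrogen replaced by a nitrogen group that must rehybridise. It expected this to put the barrier above that of a pure double hydrogen transfer. The forecaster argued that the weak nitrogen-nitrogen single bond and the new pi bond of diimide should pull the barrier down again. The forecaster thought that the hydrogen transfer would run somewhat ahead of the nitrogen transfer, so that N6-H6 should be clearly stretched and the softer N5-N7 should be stretched further.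

For the height, the calculation gives a 53.4 kcal/mol barrier in electronic energy at B3LYP-D3/TZVP in the gas phase (above the separate reactants, each as the data set optimised it on its own). On the barrier: the blind forecast of 34.0 kcal/mol for the barrier in electronic energy at B3LYP-D3/TZVP in the gas phase (above the separate reactants, each as the data set optimised it on its own) came out 19.4 kcal/mol too low. The two sides of the step differ by a -9.3 kcal/mol reaction energy in electronic energy at B3LYP-D3/TZVP in the gas phase (between the molecules of the two sides, each as the data set optimised it on its own). For the back reaction the calculation gives a reverse barrier in electronic energy at B3LYP-D3/TZVP in the gas phase (above the separate products, each as the data set optimised it on its own) that comes to 62.7 kcal/mol.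

The next question is what the ring looks like at the saddle point. The calculation finds lengths of 1.76 Å for H6-C1 and 1.61 Å for N7-C4 and 1.11 Å for N6-H6 and 1.73 Å for N5-N7 at the transition state. On the bond from nitrogen to hydrogen: the forecast of 1.32 Å for N6-H6 came out 0.21 Å too long. On the bond between the two nitrogen atoms: the forecast of 2.00 Å for N5-N7 came out 0.27 Å too long.

Lengths of unlike bonds are awkward to set side by side, and bond orders serve here; by bond order is meant the Wiberg bond order in the IAO basis, by charge the IAO charge, at B3LYP-D3(BJ)/def2-SVP on the data set's geometries. For the two new bonds to carbon, the bond order of H6-C1 at the transition state, 0.24, is smaller than that of N7-C4, 0.79. As shares of the whole change, N7-C4 stands at 78% of its change in bond order at the transition state, and H6-C1 stands at 25% of its change in bond order. The forecaster's guess that the hydrogen transfer would run somewhat ahead of the nitrogen transfer did not hold. For the two breaking bonds, the bond order of N6-H6 at the transition state, 0.67, and that of N5-N7, 0.68, are about the same. The charges at the two carbon atoms come out as C1 with a charge of -0.50 e at the transition state and C4 with a charge of 0.02 e. Over the ring as a whole, the four forming and breaking bonds have made 40% of their change in bond order on average, and the calculation assigns a synchronicity of 0.68 at the transition state.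

In short: a barrier of 53.4 kcal/mol in electronic energy at B3LYP-D3/TZVP in the gas phase (above the separate reactants, each as the data set optimised it on its own); N7-C4 further along than H6-C1 at the transition state.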